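Start with the neighbours of the bond that turns, and read them off this drawing: `n1[n:1][n:6]([c:11](-[c:9]2cccnc2)n1)-[c:10]1[cH:3]cc[cH:2][c:5]1[N+:4](=[O:8])[O-]`. Around N6-C10, C11 bears an aryl ring, N1 is bare, C5 bears a nitro group and C3 bears a hydrogen. Now the rest of the frame. C10, C5 and C3 sit in a benzene ring, and the nitro group hangs off that ring through N4-C5. N6, N1 and C11 sit in a tetrazole ring, and N6 is its link to the benzene ring. The aryl ring on C11 is a pyridine ring, tied on through C11-C9, and its ring nitrogen lies one carbon away from C9. The motion is a biaryl-type turn through the plane. That gives me one bond, N6-C10, with a ring on each end and the nitro group and pyridine ring standing on the flanks.

Here is what the drawing leaves open. What angle do the rings hold at the start, at the transition state and at the end? Which of the two ways through did the calculation take, meaning which atoms of the tetrazole ring go past which atoms of the benzene ring? How near do those atoms come? Does N6-C10 itself stretch along the way? Do the nitro group and the pyridine ring sit still while the rings go through? What does the passage cost in energy, and where does the end lie against the start?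

The source of both geometries and energies is a neural network potential named OrbMol v2. Shape comes first, point by point. At the start the twist about N6-C10 is about 65°, at the saddle point 1°, at the end about 70°. At the transition state C11 faces C3 and N1 faces C5. The torsion C11-N6-C10-C5 is 178° at the transition state. Then the two edges in turn. Where C11 passes C3, the nearest approach is C9···H3 at 2.35 Å. Here C9 is the pyridine carbon on C11, and H3 is the hydrogen on C3. Where N1 passes C5, the nearest approach is N1···N4 at 2.62 Å. N4 is the nitrogen of the nitro group. At the saddle point N6-C10 reads 1.43 Å; it is 1.42 Å at the start and 1.42 Å at the end. N4-C5 turns as well on the way. The group joined through C11-C9 turns as well.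

The potential approximates ωB97M-V with def2-TZVPD. Energies next, read at the same three points. The measure is gas-phase electronic energy, from the first minimum. The passage tops out at a saddle point 9.3 kcal/mol above the start. A single starting conformer stands behind the barrier. The end minus the start comes to 0.4 kcal/mol, and the two count as level. That closes my list of questions. Only this passage was computed, not the one that brings C11 past C5.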